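The forecaster could see the drawn structures, the bonds that change, the level, the medium and what was asked. It saw no number of the calculation.

What does the drawing itself show? The step as drawn is `CC(C)O[CH:8]=[CH2:5].FC(F)(F)[C:2](=[O:1])[O:9][OH:10]>>CC(C)O[C@@H:8]1[CH2:5][O:10]1.FC(F)(F)[C:2]([OH:1])=[O:9]`. As drawn, from left to right, this step is an epoxidation of an alkene by a peracid (the Prilezhaev reaction). Partner A is `[CH2:5]=[CH:8]OC(C)C`, which bears C5 and C8, and partner B is `[O:1]=[C:2]([O:9][OH:10])C(F)(F)F`, which bears O1, C2, H10, O9 and O10. C5 is the terminal methylene end of the double bond, and C8 carries the isopropoxy group through its oxygen. C2 carries the trifluoromethyl group and the carbonyl oxygen O1. O9 and O10 form the link between two oxygens, and H10 stands on the outer oxygen O10. The new bonds are C5-O10, C8-O10 and H10-O1, while O10-H10 and O10-O9 break. C5-C8 drops to a single bond, C2-O1 drops to a single bond, and O9-C2 rises to a double bond. The product `CC(C)O[C@@H]1CO1` carries a three-membered ring, and the other product is the acid `O=C(O)C(F)(F)F`.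

What should the two substituents do to this step? The forecaster reasoned that the isopropoxy oxygen on C8 would make the double bond nucleophilic at C5. The forecaster judged that the trifluoromethyl group would make the peracid a much better electrophile and its departing fragment a much better leaving group. O10 should therefore bond at C5 first, while the bond to C8 should lag and the C8-O10 distance should stay long. The O10-O9 bond should stretch only modestly, since so reactive a pair would need little bond breaking before the transition state. The forecaster expected a small electronic barrier for the same pair. Free energy would add a penalty on top of it, from the translational and rotational freedom lost as two molecules come together. The transition state should lie early, with one carbon-oxygen bond barely begun.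

How far apart do the two sides lie, and how high is the pass between them? For all that comes next, unless the sentence names something else, read every energy as free energy (harmonic, 1 atm) at ωB97M-V/def2-TZVP on geometries from B3LYP-D3(BJ)/def2-SVP in the gas phase and every barrier as measured from the separated molecules. Between the two sides stands a reaction energy of -52.2 kcal/mol between the separate, relaxed molecules of the two sides, in free energy (harmonic, 1 atm) at ωB97M-V/def2-TZVP//B3LYP-D3(BJ)/def2-SVP in the gas phase. Level after level on the same structures (the saddle point and the minima on both sides, from B3LYP-D3(BJ)/def2-SVP), the barrier in free energy (harmonic, 1 atm) above the separated molecules in the gas phase reads 12.1 kcal/mol at B3LYP-D3(BJ)/def2-SVP, 13.7 kcal/mol at B3LYP-D3(BJ)/def2-TZVP, 20.0 kcal/mol at ωB97X-D/6-311+G(d,p), 23.1 kcal/mol at ωB97X-D/def2-TZVP and 23.3 kcal/mol at ωB97M-V/def2-TZVP. The blind forecast of 17.0 kcal/mol for the barrier in free energy (harmonic, 1 atm) above the separated molecules at ωB97M-V/def2-TZVP//B3LYP-D3(BJ)/def2-SVP in the gas phase came out 6.3 kcal/mol too low.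

Does a continuum medium move that barrier? Two continuum models were tried for each of two media. For acetonitrile, the barrier, counted from the separated molecules, falls by 1.6 kcal/mol on the way from the gas phase into a conductor-like polarizable continuum model of acetonitrile, at B3LYP-D3(BJ)/def2-SVP, in electronic energy. With the second model of that medium, the barrier, counted from the separated molecules, falls by 1.9 kcal/mol on the way from the gas phase into the SMD (solvation model based on density) continuum model of acetonitrile, at B3LYP-D3(BJ)/def2-SVP, in electronic energy. For toluene, the barrier, counted from the separated molecules, moves by 0.7 kcal/mol on the way from the gas phase into a conductor-like polarizable continuum model of toluene, at B3LYP-D3(BJ)/def2-SVP, in electronic energy: the two values count as about the same. With the second model of that medium, the barrier, counted from the separated molecules, moves by 1.0 kcal/mol on the way from the gas phase into the SMD (solvation model based on density) continuum model of toluene, at B3LYP-D3(BJ)/def2-SVP, in electronic energy: the two values count as about the same.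

Which frontier orbitals of the two partners lie closest? The occupied levels to compare are the HOMO of partner A at -6.1 eV at B3LYP-D3(BJ)/def2-SVP and the HOMO of partner B at -8.7 eV at B3LYP-D3(BJ)/def2-SVP. Their empty counterparts are the LUMO of partner A at 0.8 eV at B3LYP-D3(BJ)/def2-SVP and the LUMO of partner B at -1.7 eV at B3LYP-D3(BJ)/def2-SVP. The gap from the HOMO of partner A to the LUMO of partner B at B3LYP-D3(BJ)/def2-SVP, 4.4 eV, is smaller than the gap from the HOMO of partner B to the LUMO of partner A at B3LYP-D3(BJ)/def2-SVP, 9.5 eV.

Where do the atoms stand at the saddle point? Take the link between the two oxygens. The path opens with an O10-O9 distance of 1.43 Å at the reactant end of the path, and the saddle point has an O10-O9 distance of 1.75 Å at the transition state. The forecast of 1.85 Å for O10-O9 came out 0.10 Å too long, which counts as a hit.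

Now the ring. The finished epoxide ring has a C8-O10 distance of 1.45 Å at the product end of the path, and the saddle point has a C8-O10 distance of 2.35 Å at the transition state. The forecast of 2.40 Å for C8-O10 came out 0.05 Å too long, which counts as a hit. C8-O10 at the transition state, 2.35 Å, is longer than C5-O10, 2.19 Å. Around the migrating hydrogen, O10-H10 at the transition state, 0.99 Å, is shorter than H10-O1, 1.83 Å.

What happens to the charges on the two oxygens of the departing acid? The bond orders are of Wiberg's kind, in the IAO basis and the charges are IAO charges, at B3LYP-D3(BJ)/def2-SVP. On O9, the path opens with -0.16 e on O9 at the reactant end of the path, and the saddle point has -0.29 e on O9 at the transition state. On O1, the path opens with -0.39 e on O1 at the reactant end of the path, and the saddle point has -0.47 e on O1 at the transition state.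

In what sequence do the bonds change? The path runs in two stages through a single transition state, with no minimum between them. Along the path H10-O1 lags behind O10-O9. As for the two carbons of the double bond, along the path C5-O10 changes before C8-O10. At the migrating hydrogen, along the path H10-O1 and O10-H10 change together.

How much of each change has happened at the saddle point? For the two new bonds to carbon, the bond order of C5-O10 at the transition state, 0.26, is larger than that of C8-O10, 0.13. For the two bonds that break at O10, the bond order of O10-H10 at the transition state, 0.77, is larger than that of O10-O9, 0.59. The carbon C2 carries O9-C2 with a bond order of 1.30 at the transition state and C2-O1 with a bond order of 1.66. The old double bond shows C5-C8 with a bond order of 1.56. O10-O9 has covered 39% of the way to its product bond order. C5-O10 has covered 27% of the way to its product bond order, and C8-O10 has covered 14% of the way to its product bond order. H10-O1 has covered 12% of the way to its product bond order, and O10-H10 has covered 1% of the way to its product bond order. On average the several forming and breaking bonds stand at 19% of their change in bond order, and the step has a synchronicity of 0.61 at the transition state. The blind forecast that the transition state would be early holds: this is an early transition state.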